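The question is which bonds change in the step `N#CC[C:1]1=[C:7](Cl)[CH2:9][S:8](=O)(=O)[CH2:2]1>>N#CC[C:1]([C:7](Cl)=[CH2:9])=[CH2:2].O=[S:8]=O` and how high its barrier is.

The reactant `N#CC[C:1]1=[C:7](Cl)[CH2:9][S:8](=O)(=O)[CH2:2]1` is a five-membered ring made of C1, C7, C9, S8 and C2. S8 is the sulfur of a sulfone: it carries two oxygens and stands between the methylene groups C9 and C2. The only double bond of the ring joins C1 to C7. C7 carries the chlorine and is bonded to C9. C1 carries the cyanomethyl group and is bonded to C2. So each carbon bonded to sulfur stands next to one end of the ring double bond.

The products show what has to happen. S8 leaves the ring with both its oxygens, as `O=[S:8]=O`, so one molecule becomes two. Both of its bonds to carbon must go: C9-S8 breaks and C2-S8 breaks. The four carbons that remain make up the open chain C9, C7, C1, C2, which is the diene `[CH2:9]=[C:7](Cl)[C:1](=[CH2:2])CC#N`, with C9 and C2 as its two methylene ends. C9-C7 rises to a double bond, and C1-C2 rises to a double bond. C7-C1 drops to a single bond. Read along the chain, the sequence single, double, single of the ring becomes double, single, double. Every carbon-carbon link of the chain is already there in the ring, so no bond forms between atoms that were apart in the reactant. The chlorine stays on C7, the cyanomethyl group stays on C1, and no bond of the cyano group changes.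

Energies are electronic, at B3LYP-D3(BJ)/def2-SVP; the barrier is counted from the minimum at the reactant end of the path; each number in a solvent rests on single points at the gas-phase geometries and is set against the gas phase; 0.5 kcal/mol or less counts as about the same.

For this loss of `O=S=O` from the ring, the calculation finds a barrier of 20.3 kcal/mol in the gas phase.

The conductor-like model raises the barrier by 1.8 kcal/mol in acetonitrile and raises it by 1.0 kcal/mol in toluene.

SMD raises the barrier by 2.0 kcal/mol in acetonitrile and raises it by 1.1 kcal/mol in toluene.

The conductor-like model and SMD lie within 0.5 kcal/mol of each other in the barrier, for each solvent.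

The charges are IAO charges.

The labelled atoms are the ring atoms C1, C2, C7, C9 and S8 as drawn, and at them C9-S8 and C2-S8 break, C9-C7 and C1-C2 each rise to a double bond, and C7-C1 drops to a single bond.

At the transition state the labelled atoms bear 0.64 e less charge, signs aside, than at the reactant end of the path.

Take 100 steps computed alike whose labelled atoms bear over 0.10 e less charge, signs aside, at the transition state: acetonitrile in the conductor-like model lowers the barrier in 31 of them, leaves it about the same in 36 and raises it in 33; this step is among the 33 with the higher barrier; in SMD acetonitrile raises this step's barrier. With the geometries unchanged, a better level, ωB97M-V/def2-TZVP, gives this step a gas-phase barrier of 34.0 kcal/mol.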